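`C[N:4]=[CH2:9].N[CH:7]=[O:1]`

The ring of four reacting atoms at the saddle point, N4, C7, O1 and C9, belongs to this reaction: `C[N:4]=[CH2:9].N[CH:7]=[O:1]>>C[N:4]1[C@@H:7](N)[O:1][CH2:9]1`. Sorted by what happens to the bonds, this step stands with steps that start from two molecules, from a public data set, recomputed at one level, in which likewise a carbon-nitrogen bond forms, a carbon-oxygen bond forms, a carbon-nitrogen double bond becomes a single bond and a carbon-oxygen double bond becomes a single bond. For the class it counts which bonds change and which of them share an atom, nothing else in the molecules; no member has more than 9 non-hydrogen atoms. One partner is an imine, `[CH2:9]=[N:4]C`. Its N4 carries a methyl group and a double bond to C9, and C9 is a methylene end with two hydrogens. The other partner is formamide, `N[CH:7]=[O:1]`. Its C7 carries one hydrogen, an amino group and a double bond to O1, and O1 has no further bond. Neither partner carries a formal charge. The new bonds pair the ends of the two double bonds: N4-C7 forms between the imine nitrogen and the carbonyl carbon, and C9-O1 forms between the methylene carbon and the carbonyl oxygen. In the same step, C7-O1 drops to a single bond and C9-N4 drops to a single bond. The product holds a new ring: N4 now bears the methyl group, C7 and C9; C7 bears N4, O1, the amino group and its hydrogen, and is drawn as a stereocentre; C9 bears N4, O1 and two hydrogens; O1 bears C7 and C9. Measured from the separated molecules, the two barriers share one level, B3LYP-D3(BJ)/def2-SVP in the gas phase, which also gave geometries and harmonic frequencies; in this class two molecules meet at the saddle point. At absolute zero the vibrations still hold energy, the zero-point energy; its change up to the saddle point corrects the electronic barrier. In electronic energy the barrier is 49.0 kcal/mol, with zero-point energy 50.8 kcal/mol: this step's correction comes to +1.8 kcal/mol. 46 steps counted for the class: a median correction of +1.6 kcal/mol, four in five between +0.9 kcal/mol and +2.3 kcal/mol; this step's correction lies inside that range. An estimate for a further step of the class: its electronic barrier and 1.6 kcal/mol on top, give or take 0.7 kcal/mol; at least four counted steps in five bear that out. This step's own sum, 50.6 kcal/mol, misses the computed 50.8 kcal/mol by 0.2 kcal/mol: inside the margin.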